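A: `N[C:6](=O)[C@H:10]1C[N-:8][NH+:3]=[C:7]1N>>N[C:6](=O)[N:8]1C[CH:10]=[C:7](N)[NH:3]1` is the first reaction, `C[C@H:9]1N[C-:5](O)[NH+:1]=[N:13]1>>C[C:9]1=[N:13][NH:1][CH:5](O)N1` the second reaction. Which has the higher barrier, the shift of a carboxamide group from carbon to nitrogen or the shift of a hydrogen from carbon to carbon, in electronic energy and in free energy, and how does the gap between them change from the one to the other?
B: Start with the ring that bears the carboxamide group, and name its atoms.
A: The reactant of the first reaction is a five-membered ring of three carbons and two nitrogens. Going round, it runs C10, an unlabelled methylene carbon, N8, N3, C7, and back to C10. C10 carries one hydrogen and the carboxamide group, whose carbonyl carbon is C6. C7 carries an amino group and is drawn with a double bond to N3. N3 holds a hydrogen and the formal positive charge; N8, its neighbour, holds no hydrogen and the formal negative charge.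
B: C6 is the atom that moves. Say where it leaves and where it lands.
A: C6-C10 breaks and N8-C6 forms. The methylene carbon lies between C10 and N8, and the carboxamide group goes from one neighbour of that carbon to the other. C7-C10 rises to a double bond. In the product `N[C:6](=O)[N:8]1C[CH:10]=[C:7](N)[NH:3]1` both formal charges are gone, N3 keeps its hydrogen, and the double bond that N3 held in the reactant is drawn single.
B: The carbonyl carbon C6 has new neighbours in the product.
A: It stands between two nitrogens, that of its own amino group and N8, with the oxygen still double-bonded to it. C10 has become an alkene carbon with one hydrogen, and C7 next to it bears the ring nitrogen N3 and the amino group. Every hydrogen stays on the atom that held it in the reactant.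
B: Now the ring with the hydroxyl group.
A: The reactant of the second reaction is also a five-membered ring, this one of two carbons and three nitrogens. It runs C9, an unlabelled nitrogen with one hydrogen, C5, N1, N13, and back to C9. C9 carries a methyl group and the hydrogen H9. C5 carries the hydroxyl group and the formal negative charge. N1 holds a hydrogen and the formal positive charge and is drawn with a double bond to N13.
B: H9 sits on C9, and C5 has three drawn neighbours.
A: C9-H9 breaks and C5-H9 forms. The unlabelled nitrogen lies between the two carbons, and the hydrogen goes from one neighbour of that nitrogen to the other. C9-N13 rises to a double bond. In the product `C[C:9]1=[N:13][NH:1][CH:5](O)N1` the charges are gone, N1 keeps its hydrogen, and the double bond that N1 held in the reactant is drawn single. C5 ends with four single bonds: to the former H9, to the hydroxyl oxygen and to two ring nitrogens.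
B: Set the two drawings side by side: the charges, the rings, the migrating group.
A: Alike are these things. Each reactant is a five-membered ring with a formal negative and a formal positive charge on neighbouring ring atoms, the positive one on a nitrogen that holds a hydrogen. In each, something leaves a ring carbon and lands on the negatively charged ring atom two places along, and a new double bond appears at the carbon it left. Each product is drawn without charges. Now the differences. In the first reaction the negative atom is a nitrogen, and what migrates is a carbon with its oxygen and amino group attached. In the second reaction the negative atom is a carbon, and what migrates is a hydrogen. The substituents differ too: amino and carboxamide groups in the one, methyl and hydroxyl groups in the other.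
B: Put the migrating atoms in one line.
A: Read off the bonds that form and break, in the second reaction a hydrogen is among the atoms whose bonds form or break, in the first reaction none is; both start from one molecule and end as one.
A: The level is ωB97M-V/def2-TZVP on geometries from B3LYP-D3(BJ)/def2-SVP in the gas phase throughout; each barrier is counted from the minimum at the reactant end of the path. Zero-point and thermal terms come from a frequency calculation at B3LYP-D3(BJ)/def2-SVP, at 298.15 K. For the first reaction, in kcal/mol: 30.7 in electronic energy, 29.1 with zero-point energy, 28.9 as an enthalpy, 30.1 as a free energy (harmonic, 1 atm), 29.7 as a free energy (low modes after Grimme, 1 M). For the second reaction, in kcal/mol: 28.9 in electronic energy, 26.4 with zero-point energy, 26.1 as an enthalpy, 26.7 as a free energy (harmonic, 1 atm), 26.7 as a free energy (low modes after Grimme, 1 M). From 1 atm to 1 M neither free-energy barrier moves: in each reaction one species becomes one saddle point. Apart from the standard state, the last step moves the first reaction's barrier by about -0.5 and the second's by about -0.1 kcal/mol: the low modes' treatment after Grimme.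
A: For the carboxamide shift against the hydrogen shift, the first reaction's barrier is the higher in both: by 1.8 kcal/mol in electronic energy and by 3.0 kcal/mol in free energy (low modes after Grimme, 1 M), a gap wider by 1.2 kcal/mol.
B: Place the carboxamide shift and the hydrogen shift each among reactions of its own kind.
A: Among reactions that leave every hydrogen on its atom, -1.6 kcal/mol is the first reaction's zero-point step; the 5,257 reactions from one molecule with no hydrogen among the atoms whose bonds form or break have a median of -1.9, with the first tenth at -3.3 and the last at -0.8 kcal/mol: it lies between the two tenths. Beside other carbon-to-carbon hydrogen shifts, the second reaction's zero-point step, -2.5 kcal/mol, lies above the last tenth of the 830 reactions from one molecule, where a hydrogen goes from carbon to carbon: median -3.7, first and last tenth -5.2 and -2.7 kcal/mol.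
B: Now the hydrogens themselves, H9 among them.
A: Hydroxyl-bearing ring beside carboxamide-bearing ring, zero-point energy shifts the second reaction's barrier by -2.5 and the first reaction's by -1.6 kcal/mol; 0.9 kcal/mol lies between the two steps, and the lower one is the second reaction's. With the bonds to hydrogen counted off both drawings, the first reaction has eight modes above 2,500 cm-1 in the reactant and eight at the saddle point; the second has seven and six; in both the first count equals the number of bonds to hydrogen atoms. Sorted into stretches to hydrogen and the rest, the modes above 2,500 cm-1 move the first reaction's barrier by +0.7 and the second's by -3.7 kcal/mol: the second reaction's part is the lower by 4.4 kcal/mol; all other modes together move the first's by -2.3 and the second's by +1.2 kcal/mol. Taking the hydrogen shift beside the carboxamide shift, the zero-point step is the lower where a hydrogen is among the atoms whose bonds form or break, as in 79 of 100 pairs of this kind. The modes above 2,500 cm-1 are the stretches of the bonds to hydrogen; in the second reaction the hydrogen whose bond breaks has no such stretch at the saddle point, and that stretch's zero-point energy comes off the barrier.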